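Read the bonds to be made and broken off the labels in `CC(C)C/[N:7]=[C:2](\C)[N:8]=[N+:5]=[N-:4]>>CC(C)C[n:7]1[c:2](C)[n:8][n:5][n:4]1`. The step drawn here, read from left to right, is an azide-tetrazole ring closure. The one bond to make is N7-N4, which closes the ring. No pair of bonded atoms comes apart outright: each atom that is joined to a neighbour in the reactant stays joined to it in the product. Nothing leaves and nothing comes in, and the two structures are isomers.

The starting material is an open-chain imidoyl azide, and the atoms that matter form a row: N7, C2, N8, N5, N4. C2 is the carbon in the middle of the imidoyl part. It carries a methyl group, a double bond to N7 and a single bond to N8. N7 is the imine nitrogen, and it carries an isobutyl group, attached through its methylene end. The branching carbon of that group stands next to the methylene and bears two methyl groups. N8 is the inner nitrogen of the azide, N5 the middle one with the formal plus charge, and N4 the terminal one with the formal minus charge. None of these three azide nitrogens carries a substituent beyond its neighbours in the row.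

The product is a tetrazole, a five-membered ring of one carbon and four nitrogens. Its formal charges are gone as drawn. The isobutyl group stays on N7 and the methyl group stays on C2, so the two substituents end up on neighbouring ring atoms. N8, N5 and N4 make up the bare stretch of the ring. Written with localised bonds, N7-C2 and N8-N5 each drop to a single bond and C2-N8 rises to a double bond. The link N5-N4 stays in place, now inside the ring.

Counted from the minimum at the reactant end of the path, the energies are electronic, at B3LYP-D3(BJ)/def2-SVP in the gas phase; how far a bond has come is measured by the share made of its change in Wiberg bond order from end to end of the path. The step has a barrier of 13.7 kcal/mol and a reaction energy of -17.3 kcal/mol. At the saddle point N7-N4 measures 2.20 Å (bond order 0.32). 23%: so far the forming bond has come at the saddle point; over 382 steps of the class, computed alike, the median is 36%, and the middle eight tenths run from 23% to 39%: this step lies at the lower edge of that span, within a point of its end. Halved at the median of their reaction energies, +0.9 kcal/mol, these steps show a median of 25% at the saddle points of the half with the lower reaction energies and of 38% in the other half: in this class the bonds have come less far at the saddle points of the steps with the lower reaction energies; this step is of the half with the lower reaction energies. Its class beside two others computed alike, in the order of their median reaction energies; each gives that median and the median of how far the bonds have come at the saddle points: 166 steps of the kind an intramolecular Diels-Alder reaction: -36.3 kcal/mol, 35%; 174 steps of the kind a 6 pi electrocyclic ring closure: -22.7 kcal/mol, 40%; this step's own class, 382 steps: +0.9 kcal/mol, 36%. Within 13 points of the median of this step's class: there lie eight of ten or more of its steps, and so much a next step of the class has to allow for; less far the lower that next step's reaction energy. At the more reliable ωB97M-V/def2-TZVP the median reaction energy for this step's class would be about -5 kcal/mol in place of +0.9 kcal/mol, so over half of the steps counted for it are downhill, not uphill.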